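`C[Si](C)(C)[C:8]1=[C:3](C)[C:4](=O)[C:9](=[O:6])[O:2]1`

A trimethylsilyl group sits on C8 and a methyl group on C3, and C3 stands next to the carbonyl carbon C4, in the reaction as drawn: `C[Si](C)(C)[C:8]1=[C:3](C)[C:4](=O)[C:9](=[O:6])[O:2]1>>C[Si](C)(C)[C:8]([C:3](C)=[C:4]=O)=[O:2].[C-:9]#[O+:6]`. As drawn, from left to right, this step is a loss of carbon monoxide from a furan-2,3-dione to an alpha-oxoketene.

What does the reactant hold? It is a five-membered ring of O2, C8, C3, C4 and C9. C8 is bonded to the ring oxygen O2 and, by a double bond, to C3. C3 is joined by a single bond to C4. C4 bears a carbonyl oxygen of its own and is joined to C9. C9 bears the carbonyl oxygen O6 and closes the ring through O2.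

Which bonds of the ring are lost? Two bonds break, and both end at C9: O2-C9 and C9-C4. These are the only links from C9 to the ring, so C9 leaves with O6 as carbon monoxide, and the four remaining ring atoms are left as an open chain.

What becomes of the bonds that remain? In the chain, O2-C8 rises to a double bond, C3-C8 drops to a single bond and C4-C3 rises to a double bond. In the departing molecule, C9-O6 rises to a triple bond, and the structure as drawn has a formal negative charge on C9 and a formal positive charge on O6.

What do the chain carbons now bear? C4 is the ketene carbon, doubly bonded to C3 and to its oxygen. C8 is a carbonyl carbon that still bears the trimethylsilyl group, and the methyl group stays on C3.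

Counted from the reactant at its lowest located minimum: electronic energies, gas phase, geometries from B3LYP-D3(BJ)/def2-SVP throughout. This step's barrier is 35.9 kcal/mol at M06-2X/def2-TZVP and 35.5 kcal/mol at ωB97M-V/def2-TZVP: it moves by -0.4 kcal/mol. For that change the class's median is -1.0 kcal/mol over 219 steps computed alike; eight of ten lie between -1.5 kcal/mol and -0.4 kcal/mol; this step lies at the upper edge of that span. Add the class's median to a barrier at M06-2X/def2-TZVP: in eight of ten or more of these steps the sum lay within 0.6 kcal/mol of the barrier at ωB97M-V/def2-TZVP; on a next step of the class allow for as much. On this step itself 35.9 kcal/mol with the median added gives 34.9 kcal/mol, 0.6 kcal/mol from the 35.5 kcal/mol at ωB97M-V/def2-TZVP: within that allowance.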